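Looking at the two drawn molecules, the forecaster thought at once of a single closing event in which two new bonds appear in the same transition state. Let us put the structures on the board before we go on. To fix the names, partner A is `Br[c:1]1[cH:6][cH:8][cH:9]o1`, which bears C1, C6, C8 and C9, and partner B is `[CH2:3]=[CH:5]C(=O)OC`, which bears C3 and C5. Partner A is a five-membered ring with one oxygen, and its bromine stands on C1, next to that oxygen; C9 is the ring carbon on the other side of the oxygen and bears only a hydrogen. In partner B the ester group stands on C5, and C3 is the methylene end. In the product, `COC(=O)[C@@H:5]1[CH2:3][C@H:9]2[CH:8]=[CH:6][C@:1]1(Br)O2`, C1-C5 forms and C9-C3 forms, the oxygen becomes a bridge, C5-C3, C1-C6 and C8-C9 drop to single bonds, and C6-C8 rises to a double bond.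

What did the forecaster make of that? The forecaster reasoned that giving up the stabilization of the conjugated ring would cost part of the barrier. It thought the bromine on C1 would neither speed the step strongly nor block it. With an unactivated four-carbon partner and an ordinary acceptor, it expected a barrier of the everyday kind for such a ring closure.

On the geometry, the forecaster argued that the ester group should polarize partner B, so that C3 would be the end that engages most fully. It reasoned that C3 would pair with C9, the carbon that bears no substituent. The forecaster pictured C1-C5 as the join of the two substituted carbons, and it expected that distance to be the longer of the two at the saddle point. As to where the saddle point lies, the forecaster assumed that the reaction would release only a limited amount of energy, since the ring stabilization is given up. It judged that one well-formed bond beside one still open should place the transition state in the middle of the path, so its guess was central.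

Now we turn to the optimised saddle point, where the reacting atoms form a ring of six atoms in the exo arrangement, with the ester carbonyl group s-cis to the reacting C5-C3 double bond. We begin with the bond between the two substituted carbons, and the calculation finds C1-C5 measuring 2.37 Å at the transition state. The forecast of 2.50 Å for C1-C5 was 0.13 Å too long, which counts as a hit. Next we look at the methylene end, where the same structure has C9-C3 measuring 1.96 Å. For this second distance, the forecast of 2.10 Å for C9-C3 was 0.14 Å too long, which counts as a hit.

Distances are one way of reading the saddle point, and bond orders are another. A word on conventions here: by bond order is meant the Wiberg bond order in the IAO basis, by charge the IAO charge, at B3LYP-D3(BJ)/def2-SVP. On that scale we read a C1-C5 bond order of 0.29 at the transition state and a C9-C3 bond order of 0.53. The ring of partner A shows the change too, with a C6-C8 bond order of 1.56, a C1-C6 bond order of 1.29 and a C8-C9 bond order of 1.24. How far have the two new bonds come? C1-C5 has covered 32% of the way to its product bond order, and C9-C3 has covered 55% of the way to its product bond order. For the pair as a whole, on average the two forming bonds stand at 43% of their change in bond order. On the question of where along the path the saddle point lies, the blind forecast that the transition state would be central holds: this is a central transition state.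

That leaves the height of the climb. Before we write any energy on the board, we agree that energies are given in electronic energy at ωB97M-V/def2-TZVP//B3LYP-D3(BJ)/def2-SVP in the gas phase, unless something else is named, and a barrier is counted from the separated molecules. From reactants to product the computation returns a reaction energy of -15.9 kcal/mol in electronic energy between the separate, relaxed molecules of the two sides at ωB97M-V/def2-TZVP//B3LYP-D3(BJ)/def2-SVP in the gas phase. The saddle point itself comes out as an 18.7 kcal/mol barrier in electronic energy above the separated molecules at ωB97M-V/def2-TZVP//B3LYP-D3(BJ)/def2-SVP in the gas phase. Here the blind forecast of 22.0 kcal/mol for the barrier in electronic energy above the separated molecules at ωB97M-V/def2-TZVP//B3LYP-D3(BJ)/def2-SVP in the gas phase was 3.3 kcal/mol too high.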